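`C[Si:1](C)(C)[C:3](c1ccoc1)=[O:8]`

Three methyl groups on Si1, a furan ring on C3, and O8 doubly bonded to C3: that is what stands at the reacting atoms in `C[Si:1](C)(C)[C:3](c1ccoc1)=[O:8]>>C[Si:1](C)(C)[O:8][C:3]c1ccoc1`. As drawn, from left to right, this step is a 1,2-shift of silicon from carbon to oxygen in an acylsilane.

The reactant is a neutral molecule whose carbonyl group, C3 and O8, carries silicon on one side and the furan ring on the other. So C3 has three neighbours: Si1, O8 and a ring carbon. Si1 has four: the three methyl carbons and C3. O8 has one neighbour, C3, and ends the chain. The furan ring has five atoms, four carbons and one oxygen, with two double bonds as drawn. The ring carbon that bears C3 has no bond to the ring oxygen; one other ring carbon stands between them. No hydrogen sits on C3.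

The bonds that change all lie among three atoms: Si1, C3 and O8. Si1-C3 breaks, Si1-O8 forms as the new bond, and C3-O8 drops to a single bond, all in the same step. The bond from C3 to the ring carbon stays, the furan ring is drawn alike on both sides, and the three methyl groups stay on Si1.

New in the product is the link from silicon to oxygen: O8 now bridges Si1 and C3, and C3 bears O8 and the furan ring and nothing else, two bonds and no hydrogen, a carbene carbon as drawn. No formal charge is drawn on either side.

The geometries come from B3LYP-D3(BJ)/def2-SVP; the barriers, electronic energies in the gas phase, count from the reactant at its lowest located minimum. +1.8 kcal/mol: by so much this step's barrier moves from B3LYP/def2-SVP, 34.4 kcal/mol, to B3LYP-D3(BJ)/def2-SVP, 36.2 kcal/mol. Of its class 43 steps are computed alike: for them that move has a median of +1.4 kcal/mol, and eight of ten lie between +0.5 kcal/mol and +2.1 kcal/mol: this step lies inside that span. Add the class's median to a barrier at B3LYP/def2-SVP: in eight of ten or more of these steps the sum lay within 0.9 kcal/mol of the barrier at B3LYP-D3(BJ)/def2-SVP; on a next step of the class allow for as much. For this step too the sum came within the allowance: 35.8 kcal/mol, 0.4 kcal/mol from its barrier at B3LYP-D3(BJ)/def2-SVP; without the median added the miss is 1.8 kcal/mol; this step is one of the 43 steps counted.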